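`O1Cc2c([c:1](n(n2)-c2cc(Cl)ccc2)[NH:5][C:2](=[O:6])[C:3](F)(F)F)C1`

A pyrazole shares its carbon-carbon edge with a saturated ring that holds one oxygen, and a meta-chlorophenyl ring hangs from the pyrazole nitrogen beside C1. C1 carries N5, and N5 carries H5 and the trifluoroacetyl group. Here is the whole molecule: `O1Cc2c([c:1](n(n2)-c2cc(Cl)ccc2)[NH:5][C:2](=[O:6])[C:3](F)(F)F)C1`

What happens here is a rotation around the bond from carbon to nitrogen in an N-aryl amide. The bond that turns is C2-N5, between the carbonyl carbon and the nitrogen, with O6 and the trifluoromethyl group at one end and H5 and C1 at the other. The neural network potential OrbMol v2 produced geometries and energies.

A forecaster was handed a note on the starting form, the drawing and the kind of step, with no number, and reasoned that the start, with H5 beside O6 and C1 beside the trifluoromethyl group, was the less favoured cis-type amide. The forecaster saw two penalties there: the bulky trifluoromethyl group crowded a ring already flanked on both sides, and the nitrogen-hydrogen and carbonyl dipoles were mistakenly taken to lie nearly parallel, though with H5 beside O6 they are largely opposed. The end, a trans-type amide, relieved the crowding, seemed on that mistaken premise to pair the dipoles better, and let the ring twist to seat O6 comfortably nearby, so the step looked further downhill than in a simple anilide. The forecaster traced the barrier to breaking the overlap of the nitrogen lone pair with the carbonyl, an overlap stiffened by the electron-poor trifluoroacetyl carbon and softened only a little by the heteroaryl ring, which competed weakly for that pair. The gas phase, the forecaster added, offered no stabilisation to the polar ground state. The forecaster reckoned the climb from the stable end form first, then took off the height of the start above the end to reach the barrier. At the saddle point the forecaster pictured the lone pair perpendicular to the carbonyl system and the nitrogen pyramidal, with C2-N5 stretched almost to a single bond.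

Look first at the two groups on the nitrogen. H5 and C1 trade places: H5 is on the side of O6 at the start, C1 at the end. The torsion angle O6-C2-N5-H5 goes from about 0° through 63° at the transition state to about 180°. At the start the torsion angle O6-C2-N5-C1 is about 180°, at the saddle point -66°, at the end about 0°. At the saddle point H5 and C1 straddle the carbonyl plane and lean toward O6.

Now the bond that turns. C2-N5 moves from 1.36 Å at the start to 1.43 Å at the transition state and to 1.35 Å at the end. For the axis at the transition state the forecast stood at 1.44 Å, 0.01 Å too long. The angle sum at N5 goes from 360° at the start to about 340° in the transition structure and to 360° at the end. The turn is shared with other bonds in the molecule. A turn about N5-C1 comes with the motion, and the group joined through C2-C3 turns as well. At the start C2-O6 is 1.20 Å, at the saddle point 1.19 Å, at the end 1.20 Å. C2-C3 measures 1.54 Å at the transition state, against 1.55 Å at the start and 1.55 Å at the end.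

Now the energies. Values are gas-phase electronic energy, counted from the starting form, if nothing else is said. The step has to clear a 14.8 kcal/mol barrier in electronic energy. The path was followed from one starting conformer. For the barrier in electronic energy the forecast was 12.5 kcal/mol, 2.3 kcal/mol too low. Counted another way, the climb comes to 14.4 kcal/mol as the free energy of activation at 298 K and one atmosphere (Grimme's treatment of low modes). Just one of the two ways over the top was calculated. The step ends 3.4 kcal/mol below its start in electronic energy. On end minus start in electronic energy the forecaster named -5.0 kcal/mol, which is 1.6 kcal/mol too low. In free energy at 298 K the end lies at -3.7 kcal/mol against the start. OrbMol v2 imitates ωB97M-V in def2-TZVPD.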